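The tert-butoxy member: `CO[C:9]([O:4][CH2:2][C:7](OC(C)(C)C)=[CH2:1])=[S:3]>>CO[C:9](=[O:4])[S:3][CH2:1][C:7](OC(C)(C)C)=[CH2:2]`. The phenyl member: `CO[C:9]([O:4][CH2:2][C:7](c1ccccc1)=[CH2:1])=[S:3]>>CO[C:9](=[O:4])[S:3][CH2:1][C:7](c1ccccc1)=[CH2:2]`. One class holds both reactions shown: taken from left to right as drawn, either one is a [3,3] rearrangement of an O-allylic thiono compound to the S-allylic thiolo compound, drawn as one step.

The single change between the two structures is the group on C7: a tert-butoxy group in the tert-butoxy member, a phenyl ring in the phenyl member. The left-hand side of each reaction is one molecule. Its C9 carries a methoxy group, a double bond to S3 and a single bond to O4. O4 is joined to the methylene carbon C2, C2 is joined to C7, and C7 has a double bond to the methylene end C1. The right-hand side is again one molecule, built from the same atoms. For both reactions the bonds differ between the two sides in the same way. The new bond S3-C1 forms and O4-C2 breaks. C9-O4 rises to a double bond and S3-C9 drops to a single bond. C2-C7 rises to a double bond and C7-C1 drops to a single bond. On each side the changed group sits directly on C7, an atom whose bonds change, with C1 and C2 as its neighbours. The tert-butoxy group is attached there through its oxygen, the phenyl ring through a ring carbon.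

Structures are not part of the comparison: reactants and products are those optimised at B3LYP-D3(BJ)/def2-SVP for both levels; the four reaction energies are electronic energies, computed for the gas phase; right-hand side less left-hand side, taken between the reactant and the product, each at its lowest located minimum: that is either member's reaction energy; lower means more negative or less positive, and a lower member is named only where the two differ by more than 1.0 kcal/mol. The tert-butoxy member's reaction energy at B3LYP-D3(BJ)/def2-SVP amounts to -17.0 kcal/mol, the phenyl member's to -15.0 kcal/mol: the tert-butoxy member is lower in reaction energy by 2.0 kcal/mol. The reaction energies at B3LYP-D3(BJ)/def2-TZVP are -19.7 kcal/mol (the tert-butoxy member) and -17.6 kcal/mol (the phenyl member); the difference comes to 2.1 kcal/mol, and the lower value belongs to the tert-butoxy member. Run the phenyl member's reaction forwards and the tert-butoxy member's backwards, on paper: the energy of that exchange is the phenyl member's reaction energy less the tert-butoxy member's. From B3LYP-D3(BJ)/def2-SVP to B3LYP-D3(BJ)/def2-TZVP, -2.7 kcal/mol is the shift of the tert-butoxy member's reaction energy and -2.6 kcal/mol that of the phenyl member's: the difference goes from +2.0 kcal/mol to +2.1 kcal/mol, a change of 0.1 kcal/mol. For 143 pairs from 121 reactions of the class, a pair's difference changes by a median of 0.4 kcal/mol, against 2.5 kcal/mol for a reaction energy alone, both as sizes; in eight pairs out of ten the change is 0.7 kcal/mol or less; a lower member can be named at B3LYP-D3(BJ)/def2-SVP in 64 pairs: at B3LYP-D3(BJ)/def2-TZVP the same member is lower in 52, the other in none, and the call is too close in 12; this pair is part of that count. If the pair is a new one of this class, carry the difference at B3LYP-D3(BJ)/def2-SVP over unchanged; eight times out of ten the difference at B3LYP-D3(BJ)/def2-TZVP lies within 0.7 kcal/mol of that; of the 64 ranked pairs the ranking survives in 52; for a single reaction energy the median shift is 2.5 kcal/mol, two times the difference's 0.4 kcal/mol or more; the accuracy of either level is not what these counts test. This pair: a change of 0.1 kcal/mol in the difference, within the 0.7 kcal/mol that covers eight pairs in ten; the ranking is the same both times: the tert-butoxy member lies lower at B3LYP-D3(BJ)/def2-SVP and at B3LYP-D3(BJ)/def2-TZVP.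

How often such an estimate holds was counted on some computed cases of the class; for further cases it may hold less often.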